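We have two molecules on the board, and we look at their groups for a while: `COC(=O)C[N:1]=[N+:6]=[N-:7].C[C:5](C=O)=[CH2:3]>>COC(=O)C[N:1]1[N:6]=[N:7][C@@:5](C)(C=O)[CH2:3]1`. N1 carries a methylene bearing the ester group, and N6 and N7 complete the azide. On the other partner, C3 is a bare methylene end, and C5 carries a methyl group and the aldehyde group. The step drawn here, read from left to right, is a 1,3-dipolar cycloaddition of an azide to an alkene. Two bonds must form, N1-C3 and N7-C5, and a five-membered ring closes. C3-C5 drops to a single bond, and N1-N6 drops to a single bond.

How high should this climb be? The forecaster reasoned that the aldehyde would leave the alkene electron-poor. It argued, mistakenly, that polarity would then send N7 to C3, so the pairing drawn would run against that preference; in fact the nucleophilic end of an azide is the substituted nitrogen, N1, and polarity favours the pairing drawn. On that mistaken premise, it expected a barrier a little above that of the best pairing. The forecaster thought that the s-cis aldehyde would keep its conjugation during the approach and would lower the transition state slightly. The forecaster reasoned that exchanging pi bonds for sigma bonds would make the step downhill. It expected the lost conjugation of the aldehyde and the quaternary centre at C5 to erode that gain.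

Now we fix our convention: unless the sentence names something else, read every energy as electronic energy at ωB97M-V/def2-TZVP on geometries from B3LYP-D3(BJ)/def2-SVP in the gas phase and every barrier as measured from the separated molecules. For this saddle point, the calculation arrives at a barrier that comes to 17.1 kcal/mol in electronic energy above the separated molecules at ωB97M-V/def2-TZVP//B3LYP-D3(BJ)/def2-SVP in the gas phase. The blind forecast of 22.0 kcal/mol for the barrier in electronic energy above the separated molecules at ωB97M-V/def2-TZVP//B3LYP-D3(BJ)/def2-SVP in the gas phase came out 4.9 kcal/mol too high.

That is the bare electronic number, and we can walk on from it through the kinds of energy. With zero-point energy we write a barrier that comes to 18.3 kcal/mol in electronic energy with zero-point energy above the separated molecules at ωB97M-V/def2-TZVP//B3LYP-D3(BJ)/def2-SVP in the gas phase. Enthalpy brings us to a barrier that comes to 17.8 kcal/mol in enthalpy above the separated molecules at ωB97M-V/def2-TZVP//B3LYP-D3(BJ)/def2-SVP in the gas phase. Free energy opens with a barrier that comes to 31.3 kcal/mol in free energy (harmonic, 1 atm) above the separated molecules at ωB97M-V/def2-TZVP//B3LYP-D3(BJ)/def2-SVP in the gas phase. The treatment of low modes then yields a barrier that comes to 32.0 kcal/mol in free energy (low modes after Grimme, 1 atm) above the separated molecules at ωB97M-V/def2-TZVP//B3LYP-D3(BJ)/def2-SVP in the gas phase. A standard state is the reference concentration at which each species is counted, a fixed pressure for a gas and a fixed molarity for a dissolved species. Changing it, we write a barrier that comes to 29.4 kcal/mol in free energy (harmonic, 1 M) above the separated molecules at ωB97M-V/def2-TZVP//B3LYP-D3(BJ)/def2-SVP in the gas phase. The low-mode treatment at that standard state comes to a barrier that comes to 30.1 kcal/mol in free energy (low modes after Grimme, 1 M) above the separated molecules at ωB97M-V/def2-TZVP//B3LYP-D3(BJ)/def2-SVP in the gas phase.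

Now we keep the geometries and change only the method. With the saddle point and the minima on both sides kept as optimised at B3LYP-D3(BJ)/def2-SVP, the barrier in electronic energy above the separated molecules in the gas phase comes to 9.6 kcal/mol at B3LYP-D3(BJ)/def2-SVP, 18.0 kcal/mol at B3LYP/6-31G(d), 9.4 kcal/mol at B3LYP-D3(BJ)/6-31G(d), 9.5 kcal/mol at PBE0-D3(BJ)/def2-SVP and 17.1 kcal/mol at ωB97M-V/def2-TZVP. We can also set each entry beside the level of the geometries. Set against B3LYP-D3(BJ)/def2-SVP, B3LYP/6-31G(d)//B3LYP-D3(BJ)/def2-SVP raises the barrier, counted from the separated molecules, by 8.4 kcal/mol; both barriers are in electronic energy in the gas phase. Then, set against B3LYP-D3(BJ)/def2-SVP, B3LYP-D3(BJ)/6-31G(d)//B3LYP-D3(BJ)/def2-SVP moves the barrier, counted from the separated molecules, by 0.2 kcal/mol: the two values count as about the same; both barriers are in electronic energy in the gas phase. Finally, set against B3LYP-D3(BJ)/def2-SVP, PBE0-D3(BJ)/def2-SVP//B3LYP-D3(BJ)/def2-SVP moves the barrier, counted from the separated molecules, by 0.1 kcal/mol: the two values count as about the same; both barriers are in electronic energy in the gas phase.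

Where does the step lead? The path ends with a -26.6 kcal/mol reaction energy in electronic energy between the minima at the two ends of the path at ωB97M-V/def2-TZVP//B3LYP-D3(BJ)/def2-SVP in the gas phase. The geometry level shows a -21.1 kcal/mol reaction energy in electronic energy between the minima at the two ends of the path at B3LYP-D3(BJ)/def2-SVP in the gas phase. The separated molecules give a -29.4 kcal/mol reaction energy in electronic energy between the separate, relaxed molecules of the two sides at ωB97M-V/def2-TZVP//B3LYP-D3(BJ)/def2-SVP in the gas phase. The blind forecast of -23.0 kcal/mol for the reaction energy in electronic energy between the separate, relaxed molecules of the two sides at ωB97M-V/def2-TZVP//B3LYP-D3(BJ)/def2-SVP in the gas phase came out 6.4 kcal/mol too high.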